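What sits on the atoms that react? In `COC(=O)[C:4]#[N+:9][S-:1].CC(C)C(=O)[CH:7]=[CH2:8]>>COC(=O)[C:4]1=[N:9][S:1][CH2:8][C@H:7]1C(=O)C(C)C`, C4 carries a methyl ester group and is triply bonded to N9. N9, with its formal positive charge, holds S1, with its formal negative charge. In the other molecule, C7 carries one hydrogen and the carbonyl carbon of a ketone whose other side bears an isopropyl group, and C8 is a methylene end doubly bonded to C7.

As drawn, from left to right, this step is a 1,3-dipolar cycloaddition of a nitrile sulfide to an alkene.

What stands on the product side? A single neutral molecule with a five-membered ring made of S1, N9, C4, C7 and C8. C7 is now a stereocentre, drawn as one configuration.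

Which bonds are new? There are two. C4-C7 joins the ester-bearing carbon to the ketone-bearing carbon, and S1-C8 joins the sulfur to the methylene end.

What has gone from the starting side? C7-C8 drops to a single bond. C4-N9, triple in the starting molecule, stands as a double bond in the product. The formal charges on N9 and S1 are gone as well.

The comparison is of electronic energies in the gas phase; by reaction energy is meant the difference between the separate, relaxed molecules of the two sides; the geometries come from B3LYP-D3(BJ)/def2-SVP and stay the same at both levels.

From B3LYP-D3(BJ)/def2-SVP to B3LYP-D3(BJ)/def2-TZVP this step's reaction energy goes from -49.5 kcal/mol to -46.4 kcal/mol: the reaction energy shifts by +3.1 kcal/mol.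

Over 792 counted steps of this class, shifts run from +2.7 kcal/mol to +4.7 kcal/mol in eight cases of ten, with a median of +3.6 kcal/mol; this step, one of those counted, lies inside that span.

On a further step of the class, the class's rule gives that step's reaction energy at B3LYP-D3(BJ)/def2-TZVP as the one at B3LYP-D3(BJ)/def2-SVP plus 3.6 kcal/mol, give or take 1.1 kcal/mol, as far as that span reaches from the median; the margin tells how well the one level can stand in for the other in this class, not how accurate either is.

For this step the rule yields -49.5 kcal/mol plus 3.6 kcal/mol, that is -45.9 kcal/mol, where B3LYP-D3(BJ)/def2-TZVP gives -46.4 kcal/mol; the two values lie 0.5 kcal/mol apart, inside the margin. For steps of this kind the more reliable ωB97M-V/def2-TZVP puts the reaction energy about 11 kcal/mol lower than B3LYP-D3(BJ)/def2-TZVP does, which would make it about -57 kcal/mol for this step.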